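In `C[c:7]1[n:3][n:5](C2OCCO2)[c:6](=O)[o:8]1>>C[C:7]#[N+:3][N-:5]C1OCCO1.O=[C:6]=[O:8]`, a methyl group sits on C7, and N5 carries a dioxolane ring through the ring carbon that stands between its two oxygen atoms. C6, the neighbour of N5, bears an exocyclic oxygen as a carbonyl group; O8 links C6 to C7, and N3 stands between C7 and N5. The reactant holds two five-membered rings joined by a single bond: the dioxolane and a heterocycle with two nitrogen atoms and one oxygen atom. The heterocycle opens at two of its bonds: C7-O8 breaks, and N5-C6 breaks. The unit of C6, O8 and the carbonyl oxygen leaves as carbon dioxide. In this molecule C6-O8 rises to a double bond, and C6 bears two doubly bonded oxygen atoms. In the other product C7 bears a triple bond to N3, N3 carries a formal positive charge, and N5 carries a formal negative charge.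

A card (the numbers of one class's reactions, counted together) of this reaction's class rests on 34 reactions that we have computed ourselves; each is, as drawn, a loss of carbon dioxide from a 1,3,4-oxadiazol-2(3H)-one to a nitrile imine; without exception they start from a 3-methyl-1,3,4-oxadiazol-2-one with a group at position 5, a 3-ethyl-1,3,4-oxadiazol-2-one with a carbon group at position 5, a 5-methyl or 5-phenyl-1,3,4-oxadiazol-2-one with a group on nitrogen 3, or a 5-methyl-3-phenyl-1,3,4-oxadiazol-2-one with a group in the meta position. Measured from the minimum at the reactant end of the path, every barrier here is an electronic energy at ωB97M-V/def2-TZVP//B3LYP-D3(BJ)/def2-SVP in the gas phase. On the card the middle eight tenths of the barriers run from 57.0 kcal/mol to 61.1 kcal/mol, around a median of 58.8 kcal/mol. The card's test on itself: each member is left out in turn and given the median of the others; the mean absolute error is 1.6 kcal/mol, and 79% of the estimates lie within two kcal/mol. This reaction's own estimate, made without it, is 58.8 kcal/mol. 59.0 kcal/mol is the barrier from this reaction's own calculation. Among the card's barriers this one lies inside the span that holds eight of ten. At 0.2 kcal/mol too low, the estimate's miss is smaller than the card's mean error of 1.6 kcal/mol. At the saddle point, in eight of ten of the card's reactions C7-O8 measures between 2.30 Å and 2.52 Å; the card's estimate is 2.47 Å, the calculated length 2.46 Å; in eight of ten of the card's reactions N5-C6 measures between 1.65 Å and 1.76 Å; the card's estimate is 1.67 Å, the calculated length 1.67 Å.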